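`CC/[CH:2]=[N+:3](/C)[O-:4].C/[CH:1]=[CH:8]/C(F)(F)F`

Look first at the ring of five reacting atoms at the saddle point of this step, C2, N3, O4, C8 and C1, in `CC/[CH:2]=[N+:3](/C)[O-:4].C/[CH:1]=[CH:8]/C(F)(F)F>>CC[C@H:2]1[N:3](C)[O:4][C@@H:8](C(F)(F)F)[C@@H:1]1C`. The step drawn here, read from left to right, is a 1,3-dipolar cycloaddition of a nitrone to an alkene. What can you read off the drawing? On the left, C2 carries the ethyl group and is double-bonded to N3, which holds a methyl group and O4. In the other molecule, C1 carries a methyl group, C8 carries the trifluoromethyl group, and a double bond joins them. Two bonds form, C2-C1 and O4-C8. C2-N3 drops to a single bond. C1-C8 drops to a single bond. The product is a closed ring of five atoms with N3 and O4 side by side.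

This saddle point is endo. Where was it found? The saddle point and the minima on both sides were optimised at B3LYP-D3(BJ)/def2-SVP, and every other level you meet today is a single point on those geometries. That leaves some open questions for you. How high is the barrier at each level? How far apart are the numbers? What becomes of the reaction energy?

Start with the convention: unless something else is named, barriers are counted from the separated molecules and given in electronic energy, in the gas phase, at B3LYP-D3(BJ)/def2-SVP. So how high is it where the geometries were found? The calculation finds a barrier that comes to 9.3 kcal/mol above the separated molecules, in electronic energy at B3LYP-D3(BJ)/def2-SVP in the gas phase. The step as a whole comes with a -28.4 kcal/mol reaction energy between the separate, relaxed molecules of the two sides, in electronic energy at B3LYP-D3(BJ)/def2-SVP in the gas phase.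

Now take a single point with the same functional on a new basis set. Here the saddle point comes out with a barrier that comes to 16.1 kcal/mol above the separated molecules, in electronic energy at B3LYP-D3(BJ)/def2-TZVP//B3LYP-D3(BJ)/def2-SVP in the gas phase. The step as a whole carries a -19.6 kcal/mol reaction energy between the separate, relaxed molecules of the two sides, in electronic energy at B3LYP-D3(BJ)/def2-TZVP//B3LYP-D3(BJ)/def2-SVP in the gas phase. How big is the shift? Set against B3LYP-D3(BJ)/def2-SVP, B3LYP-D3(BJ)/def2-TZVP//B3LYP-D3(BJ)/def2-SVP raises the barrier, counted from the separated molecules, by 6.8 kcal/mol; both barriers are in electronic energy in the gas phase.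

One more single point remains, a different functional on that same basis set. What does it give for the saddle point? You find a barrier that comes to 17.0 kcal/mol above the separated molecules, in electronic energy at M06-2X/def2-TZVP//B3LYP-D3(BJ)/def2-SVP in the gas phase. For the two sides of the step you get a -29.9 kcal/mol reaction energy between the separate, relaxed molecules of the two sides, in electronic energy at M06-2X/def2-TZVP//B3LYP-D3(BJ)/def2-SVP in the gas phase. And the shift against the level of the geometries? Set against B3LYP-D3(BJ)/def2-SVP, M06-2X/def2-TZVP//B3LYP-D3(BJ)/def2-SVP raises the barrier, counted from the separated molecules, by 7.7 kcal/mol; both barriers are in electronic energy in the gas phase. Endo and exo go by the alkene's methyl group here, and not by its trifluoromethyl group.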